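Two partners meet here, `C=C/[CH:3]=[N+:9](\C)[CH2-:8]` and `CO[C:6]#[C:1]C`, and the groups on their reacting atoms can be read directly from the drawing. In the first partner, C3 carries a vinyl group and a hydrogen and is doubly bonded to N9. N9 carries a methyl group and a formal positive charge. C8 is a methylene end with a formal negative charge. In the second partner, C6 and C1 are joined by a triple bond; C6 carries the methoxy group and C1 carries a methyl group.

Each end of the first partner can bond to either alkyne carbon, and this creates a fork. The methoxy-bearing carbon at substituted carbon path is `C=C/[CH:3]=[N+:9](\C)[CH2-:8].CO[C:6]#[C:1]C>>C=C[C@H:3]1[N:9](C)[CH2:8][C:1](C)=[C:6]1OC`: C3-C6 and C8-C1 form. The methoxy-bearing carbon at unsubstituted carbon path is `C=C/[CH:3]=[N+:9](\C)[CH2-:8].CO[C:6]#[C:1]C>>C=C[C@@H:3]1[N:9](C)[CH2:8][C:6](OC)=[C:1]1C`: C3-C1 and C8-C6 form. Two bonds form on each path. Each product contains a five-membered ring made up of C3, N9, C8, C1 and C6, with a double bond between C6 and C1. C3-N9 drops to a single bond. The two products differ in where the methoxy and methyl groups stand, `C=C[C@@H]1C(OC)=C(C)CN1C` on one path and `C=C[C@H]1C(C)=C(OC)CN1C` on the other.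

The forecaster reasoned that the vinyl group on C3 would spread the anionic character of the dipole over its double bond. It reasoned that the bare methylene end C8 would keep the largest share of the negative density and be the more nucleophilic terminus. The forecaster thought that the oxygen lone pair would mix most strongly at C6 and, mistakenly, that it would push the acceptor amplitude away from that carbon; in an alkynyl ether the oxygen-bearing alkyne carbon is in fact the electrophilic one. From that mistaken premise it judged that a carbon nucleophile would approach the methyl-bearing C1 first. The forecaster reasoned that first contact would pair C8 with C1 and that ring closure would then pair C3 with C6. The forecaster expected that the methoxy-bearing carbon at substituted carbon path would have the lower barrier by a clear margin.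

Barriers are counted from the separated molecules; unless something else is named they are given in electronic energy, in the gas phase, at ωB97M-V/def2-TZVP//B3LYP-D3(BJ)/def2-SVP. On the order of the two paths, the blind forecast that the methoxy-bearing carbon at substituted carbon path would have the lower barrier does not hold: the barrier in electronic energy above the separated molecules at ωB97M-V/def2-TZVP//B3LYP-D3(BJ)/def2-SVP in the gas phase on the methoxy-bearing carbon at substituted carbon path, 2.6 kcal/mol, is higher than that on the methoxy-bearing carbon at unsubstituted carbon path, 0.7 kcal/mol. The blind forecast of 2.0 kcal/mol for the gap by which the methoxy-bearing carbon at substituted carbon path would lie below the other, both barriers taken in electronic energy above the separated molecules at ωB97M-V/def2-TZVP//B3LYP-D3(BJ)/def2-SVP in the gas phase, came out 3.9 kcal/mol too large.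

How far have the new bonds come at the two saddle points? At each transition state the reacting atoms form a ring of five atoms. By bond order is meant the Wiberg bond order in the IAO basis, at B3LYP-D3(BJ)/def2-SVP. In the calculation, the transition state is early in both paths.

For the pairing of C3 with C6, the optimised structure has C3-C6 at 2.46 Å and C8-C1 at 2.50 Å at the transition state of the methoxy-bearing carbon at substituted carbon path. Here C3-C6 has made 18% of its change in bond order, and C8-C1 has made 19% of its change in bond order. On these figures, C8-C1 and C3-C6 are about equally far along at the transition state of the methoxy-bearing carbon at substituted carbon path.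

The pairing of C3 with C1 gives a different geometry, with C3-C1 at 2.79 Å and C8-C6 at 2.34 Å at the transition state of the methoxy-bearing carbon at unsubstituted carbon path. Set side by side, C8-C6 at the transition state of the methoxy-bearing carbon at unsubstituted carbon path, 2.34 Å, is shorter than C3-C1, 2.79 Å. In bond order, C3-C1 has made 12% of its change in bond order at the transition state of the methoxy-bearing carbon at unsubstituted carbon path, and C8-C6 has made 21% of its change in bond order.

Now the two barriers can be placed against each other: the barrier in electronic energy above the separated molecules at ωB97M-V/def2-TZVP//B3LYP-D3(BJ)/def2-SVP in the gas phase of the methoxy-bearing carbon at substituted carbon path lies 1.9 kcal/mol above that of the methoxy-bearing carbon at unsubstituted carbon path. The methoxy-bearing carbon at unsubstituted carbon path is favoured over the methoxy-bearing carbon at substituted carbon path, of the paths computed. For the complete ring formation, the reaction energy in electronic energy between the separate, relaxed molecules of the two sides at ωB97M-V/def2-TZVP//B3LYP-D3(BJ)/def2-SVP in the gas phase on the methoxy-bearing carbon at unsubstituted carbon path, -90.8 kcal/mol, and that on the methoxy-bearing carbon at substituted carbon path, -90.4 kcal/mol, are about the same. Finally, the barrier in electronic energy above the separated molecules at B3LYP-D3(BJ)/def2-SVP in the gas phase on the methoxy-bearing carbon at substituted carbon path, 1.2 kcal/mol, is higher than that on the methoxy-bearing carbon at unsubstituted carbon path, -1.4 kcal/mol.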